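`CC(C)/[CH:1]=[S+:4]/[O-:9].Brc1ccc([CH:7]=[CH2:3])cc1>>CC(C)[C@@H:1]1[S:4][O:9][CH2:3][C@H:7]1c1ccc(Br)cc1`

`CC(C)/[CH:1]=[S+:4]/[O-:9].CN(C)C(=O)[CH:7]=[CH2:3]>>CC(C)[C@@H:1]1[S:4][O:9][CH2:3][C@H:7]1C(=O)N(C)C`

The two reactions shown share their class: either one, taken from left to right as drawn, is a 1,3-dipolar cycloaddition of a sulfine (a thiocarbonyl oxide) to an alkene.

The single change between the two reactions is the group on C7: a 4-bromophenyl group in the 4-bromophenyl member, a dimethylcarbamoyl group in the dimethylcarbamoyl member. The left-hand side of each reaction holds two molecules. One is the sulfine, with an isopropyl group on C1, a double bond C1-S4, a positive formal charge on S4 and a negative formal charge on O9. The other is an alkene, with a double bond between C7, which carries the changed group, and the terminal methylene carbon C3. The right-hand side holds one molecule without formal charges, built on a five-membered ring that runs C1, S4, O9, C3, C7 and back to C1. Two bonds form, alike in both members: C1-C7 joins the sulfine carbon to the substituted alkene carbon, and O9-C3 joins the sulfine oxygen to the methylene carbon. C1-S4 drops to a single bond, and C7-C3 drops to a single bond. The changed group stands directly on C7, an atom whose bonds change: on an alkene carbon on the left-hand side, and on a ring carbon bonded to C1 and C3 on the right-hand side. In the 4-bromophenyl member, a carbon of the benzene ring is bonded to C7, and the bromine sits at the ring position opposite that carbon. In the dimethylcarbamoyl member, the carbonyl carbon is bonded to C7, and its oxygen and the amide nitrogen stand one bond beyond it.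

Only the medium changes; the reaction energies stay electronic and at B3LYP-D3(BJ)/def2-SVP; both reaction energies are defined alike: the difference between the separate, relaxed molecules of the two sides, with the left-hand side subtracted; in the solvent model no structure is relaxed again: reactants and products stand as optimised in the gas phase; lower means more negative or less positive, and a lower member is named only where the two differ by more than 1.0 kcal/mol.

In the gas phase the reaction energy of the 4-bromophenyl member is -42.2 kcal/mol and that of the dimethylcarbamoyl member -45.3 kcal/mol: a difference of 3.1 kcal/mol, and the dimethylcarbamoyl member lies lower.

The 4-bromophenyl member's reaction energy in a conductor-like polarizable continuum model of toluene amounts to -40.3 kcal/mol, the dimethylcarbamoyl member's to -43.4 kcal/mol, so that the dimethylcarbamoyl member lies 3.1 kcal/mol lower.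

On paper, the dimethylcarbamoyl member's reaction forwards and the 4-bromophenyl member's backwards add up to an exchange, whose energy is the dimethylcarbamoyl member's reaction energy less the 4-bromophenyl member's.

Putting the conductor-like model of toluene in place of the gas phase shifts the 4-bromophenyl member's reaction energy by +1.9 kcal/mol and the dimethylcarbamoyl member's by +1.9 kcal/mol: the difference stays at -3.1 kcal/mol, the same to the tenth.

For 480 pairs from 376 reactions of the class, a pair's difference changes by a median of 0.3 kcal/mol, against 1.8 kcal/mol for a reaction energy alone, both as sizes; in eight pairs out of ten the change is 0.5 kcal/mol or less; ranking is possible in the gas phase for 374 pairs: in the conductor-like model of toluene the ranking comes out the same in 364, opposite in none, too close to call in 10; that count includes this pair.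

If a further pair from the class is to be judged, the difference in the conductor-like model of toluene can be put equal to the one in the gas phase, a rule that is off by 0.5 kcal/mol or less eight times out of ten; the ranking is kept in 364 of 374 ranked pairs; the 0.3 kcal/mol of a difference compares with 1.8 kcal/mol for a reaction energy on its own: at least double; the 0.5 kcal/mol reflects how the differences scatter, not how accurate the continuum model is.

In this pair the difference is the same to the tenth at both settings, within the rule's 0.5 kcal/mol; and the dimethylcarbamoyl member keeps the lower reaction energy from the gas phase to the conductor-like model of toluene.

How often such an estimate holds was counted on some computed cases of the class; for further cases it may hold less often.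

The def2-SVP basis is too small for the bonds of oxidised sulfur. B3LYP-D3(BJ)/def2-SVP puts the gas-phase reaction energies too low: on the same geometries ωB97M-V/def2-TZVP gives -33.7 kcal/mol for the 4-bromophenyl member and -36.6 kcal/mol for the dimethylcarbamoyl member.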